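`Fc1cccc(/[CH:1]=[S+:3]/[O-:9])c1.CS[CH:6]=[CH2:8]`

Five atoms make the ring I have to watch: C1, S3, O9, C8 and C6. I write the reaction down: `Fc1cccc(/[CH:1]=[S+:3]/[O-:9])c1.CS[CH:6]=[CH2:8]>>CS[C@H:6]1[C@@H:1](c2cccc(F)c2)[S:3][O:9][CH2:8]1`. The step drawn here, read from left to right, is a 1,3-dipolar cycloaddition of a sulfine (a thiocarbonyl oxide) to an alkene.

I read the left side atom by atom. One partner is `Fc1cccc(/[CH:1]=[S+:3]/[O-:9])c1`. C1 carries one hydrogen and a fluorophenyl ring. C1 is double-bonded to S3. S3 carries a formal positive charge. It is joined to O9, which carries a formal negative charge. The other partner is `CS[CH:6]=[CH2:8]`. C6 carries one hydrogen and a methylthio group. C6 is double-bonded to C8, the methylene end, and C8 carries two hydrogens.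

Now the right side: `CS[C@H:6]1[C@@H:1](c2cccc(F)c2)[S:3][O:9][CH2:8]1`. I go round the ring. C1 is bonded to S3, S3 to O9, O9 to C8, C8 to C6, and C6 back to C1. The product ring has five atoms. Two bonds form: C1-C6 and O9-C8. C1-S3 drops to a single bond. C6-C8 drops to a single bond. In the drawing, S3 ends with two single bonds, one to C1 and one to O9. The formal charges are gone. C1 keeps its fluorophenyl ring. C6 keeps its methylthio group. Both end as ring carbons with one hydrogen each, and both are stereocentres as drawn. That is my bookkeeping, and I commit to it.

Now I fix my terms. For energies, barriers are counted from the complex of the two partners; unless something else is named they are given in electronic energy, in the gas phase, at B3LYP-D3(BJ)/def2-SVP. For bonds, bond orders are Wiberg bond orders in the IAO basis.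

I track two pairs of atoms: C1 with C6, and O9 with C8. How far apart do they stand near the start of the stretch? At 2% of the stretch of the path in which the bonds change the electronic energy at B3LYP-D3(BJ)/def2-SVP in the gas phase is 5.2 kcal/mol above the complex of the two partners, with C1-C6 at 2.80 Å (bond order 0.04), O9-C8 at 2.52 Å (0.07).

Where does the transition state lie? The transition state comes at 48% of the stretch of the path in which the bonds change. Judged by how far the bond changes have come, the transition state is early. The calculation has it endo, with methylthio as the reference group.

How high is it? The calculation gives a barrier of 15.8 kcal/mol in electronic energy above the complex of the two partners at B3LYP-D3(BJ)/def2-SVP in the gas phase. Beside that stands a barrier of 24.7 kcal/mol in electronic energy above the complex of the two partners at ωB97M-V/def2-TZVP//B3LYP-D3(BJ)/def2-SVP in the gas phase. The path has a single stage.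

I go back to my two pairs. How far apart do C1 and C6, and O9 and C8, stand on the product side of the transition state? At 75% of the stretch of the path in which the bonds change the electronic energy at B3LYP-D3(BJ)/def2-SVP in the gas phase is 1.4 kcal/mol above the complex of the two partners, with C1-C6 at 2.07 Å (bond order 0.66), O9-C8 at 1.64 Å (0.82). The point at 75% of that stretch is not the path's end: its energy stands 31.0 kcal/mol above the minimum at the product end of the path. The step carries a reaction energy of -29.6 kcal/mol in electronic energy between the minima at the two ends of the path at B3LYP-D3(BJ)/def2-SVP in the gas phase.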